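On the left of `[CH:2]#[N+:9][S-:4].c1ccc([C:7](c2ncco2)=[O:1])cc1>>c1ccc([C@@:7]2(c3ncco3)[CH:2]=[N:9][S:4][O:1]2)cc1`, C2 carries one hydrogen and a triple bond to N9, and N9 is joined to S4; N9 bears a formal positive charge and S4 a formal negative charge. In the other molecule on that side, a ketone, the carbonyl carbon C7 is double-bonded to O1 and flanked by a phenyl ring and an oxazole ring. The oxazole ring is attached through its ring carbon that lies between its nitrogen and its oxygen. The right side is one neutral molecule. As drawn, from left to right, this step is a 1,3-dipolar cycloaddition of a nitrile sulfide to a carbonyl group. This way round is one of two ways in which these two partners could add; calculation alone does not settle which way such partners take in an experiment. The product holds a new five-membered ring built from two carbons, one nitrogen, one sulfur and one oxygen. Two new bonds close that ring. C2-C7 forms between the end carbon of the triple bond and the carbonyl carbon. S4-O1 forms between the negatively charged sulfur and the carbonyl oxygen. No bond breaks outright. C2-N9 drops from a triple to a double bond, and C7-O1 drops to a single bond. C7 now has four neighbours: the phenyl ring, the oxazole ring, C2 and O1. The product is drawn with one configuration at this centre. S4, a terminal atom on the left, now stands in the ring between N9 and O1, and the formal charges on N9 and S4 are gone. By reaction energy is meant the difference between the separate, relaxed molecules of the two sides; the comparison is of electronic energies in the gas phase; both levels are run on one set of geometries, from B3LYP-D3(BJ)/def2-SVP. From B3LYP/def2-SVP to B3LYP-D3(BJ)/def2-SVP this step's reaction energy goes from -2.7 kcal/mol to -10.3 kcal/mol; the shift is -7.6 kcal/mol. In this class, with 63 steps counted, the median shift is -7.3 kcal/mol and eight of ten fall between -9.4 kcal/mol and -5.6 kcal/mol; this step is not among those counted; it lies inside that span. For a further step in this class, the estimate of the reaction energy at B3LYP-D3(BJ)/def2-SVP is the value at B3LYP/def2-SVP less 7.3 kcal/mol, allowing 2.1 kcal/mol, as far as that span reaches from the median; it is the shift's spread that the margin measures: how near either level comes to the true value is another matter. For this step the rule yields -2.7 kcal/mol less 7.3 kcal/mol, that is -10.0 kcal/mol; at B3LYP-D3(BJ)/def2-SVP the calculation gives -10.3 kcal/mol, 0.3 kcal/mol away, inside the margin. With the geometries unchanged, a better level, ωB97M-V/def2-TZVP, gives this step a reaction energy of -23.7 kcal/mol.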